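A: Take the step as drawn: `c1cc(-c2c[c:7]([O:1][CH2:5][CH:9]=[CH2:3])[cH:8][cH:4][cH:2]2)co1>>C1=C(c2ccoc2)[CH:2]=[CH:4][C@@H:8]([CH2:3][CH:9]=[CH2:5])[C:7]1=[O:1]`. O1 sits on the ring carbon C7 and carries the allyl chain, which runs through C5 and C9 to C3, with the double bond between C9 and C3. C8 is the ring carbon next to C7 and bears a hydrogen.

B: And the furan ring?

A: It hangs on the unlabelled ring carbon next to C2, and none of its atoms carries a label.

B: Which bonds must change?

A: C8-C3 forms and O1-C5 breaks. C7-O1 rises to a double bond, as does C5-C9, while C9-C3 drops to a single bond. In the product, C8 is tetrahedral and holds the allyl chain through C3, and C5 is now the methylene end of that chain.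

A: The step drawn here, read from left to right, is a Claisen-type [3,3]-sigmatropic rearrangement of an allyl vinyl or allyl aryl ether, sulfide or amine.

B: What would one expect from the structures alone?

A: The forecaster reasoned that the loss of the benzene ring's aromatic character would be the main cost. It thought the furan ring would neither strongly speed nor slow the step.

B: And the sequence of the two bonds?

A: The forecaster reasoned that O1-C5 would change before C8-C3 because the carbon-oxygen bond would be the weaker one, a mistaken premise, since C8-C3 in the dearomatised product is even weaker than O1-C5 in the ether. It argued that growing carbonyl character on C7 would assist that cleavage, whereas forming C8-C3 would demand that the ring carbon give up its stabilisation. The forecaster expected the transition state roughly midway, with both bonds partly changed. The forecaster expected one smooth stage with no hidden intermediate.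

B: Then let us follow the path. What do its numbers mean?

A: What follows is electronic energy at B3LYP-D3(BJ)/def2-SVP in the gas phase, with each barrier counted from the minimum at the reactant end of the path, wherever nothing else is named. Further, the bond orders are of Wiberg's kind, in the IAO basis.

B: Where do C8-C3 and O1-C5 stand at the start of the stretch?

A: At 2% of the stretch of the path in which the bonds change, the electronic energy at B3LYP-D3(BJ)/def2-SVP in the gas phase is 12.5 kcal/mol above the minimum at the reactant end of the path, with C8-C3 at 2.62 Å (bond order 0.04), O1-C5 at 1.48 Å (0.89).

B: Where does the transition state lie?

A: The transition state lies at 53% of the stretch of the path in which the bonds change. Concerning its character, the blind forecast that the transition state would be central holds: at the transition state the two forming and breaking bonds stand, on average, at 54% of their change in bond order; under 40% counts as early and over 60% as late, so it is central; the per cent of the stretch measures something else, the place on the way.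

B: Do O1-C5 and C8-C3 change together or one after the other?

A: The blind forecast that O1-C5 would change before C8-C3 along the path holds: along the path O1-C5 changes before C8-C3. In figures, O1-C5 reaches half of its change at 40% of the stretch of the path in which the bonds change, and C8-C3 reaches half of its change at 61% of that stretch. On the course of the change, the blind forecast that the path would run in one stage holds: along the path the bonds change in one stage.

B: How high is the saddle point?

A: The calculation gives a barrier of 39.5 kcal/mol above the minimum at the reactant end of the path, in electronic energy at ωB97M-V/def2-TZVP//B3LYP-D3(BJ)/def2-SVP in the gas phase. The path's own figure is a barrier of 33.6 kcal/mol above the minimum at the reactant end of the path, in electronic energy at B3LYP-D3(BJ)/def2-SVP in the gas phase. The blind forecast of 33.0 kcal/mol for the barrier in electronic energy above the minimum at the reactant end of the path at B3LYP-D3(BJ)/def2-SVP in the gas phase proved 0.6 kcal/mol too low, which counts as a hit.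

B: And C8-C3 and O1-C5 at the close of the stretch?

A: At 100% of the stretch of the path in which the bonds change, the electronic energy at B3LYP-D3(BJ)/def2-SVP in the gas phase is 17.4 kcal/mol above the minimum at the reactant end of the path, with C8-C3 at 1.63 Å (bond order 0.88), O1-C5 at 2.51 Å (0.04). The path goes on beyond the point at 100% of that stretch: the energy there is still 7.3 kcal/mol above the minimum at the product end of the path. The calculation finds a 10.1 kcal/mol reaction energy between the minima at the two ends of the path, in electronic energy at B3LYP-D3(BJ)/def2-SVP in the gas phase.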